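`N[C:3]#[C:2][CH3:8].C[C:1]#[C:4]N`

Six atoms make up the ring in which the bonds change at the saddle point: C1, C4, C3, C2, C8 and H8. Before any number is quoted, it has to be clear what these atoms do. The two molecules are alike, `CC#CN` and `CC#CN`, but their roles differ. One, written with labels as `N[C:3]#[C:2][CH3:8]`, gives up a hydrogen of its methyl group. The other, `C[C:1]#[C:4]N`, takes that hydrogen up at C1 and is joined to its partner at C4.

Read off the drawn structures, two bonds form and one breaks. C4-C3 forms and links the two carbon atoms that bear the amino groups. C1-H8 forms, and C8-H8 breaks. The remaining three bonds of the ring change their order. C8-C2 rises to a double bond. C3-C2 is a triple bond in the starting molecule and a double bond in the product, and the same holds for C4-C1. The result is `[CH2:8]=[C:2]=[C:3](N)/[C:4](N)=[CH:1]/C`, in which C3, C2 and C8 carry two double bonds in a row.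

How high is the saddle point of this step? A sceptic asks at once what such a number refers to: counted from where, in which kind of energy, with which method? In what follows, barriers are counted from the separated molecules; unless something else is named they are given in electronic energy, in the gas phase, at B3LYP-D3(BJ)/def2-SVP. At the level of the geometries themselves, the calculation finds a barrier of 26.8 kcal/mol in electronic energy above the separated molecules at B3LYP-D3(BJ)/def2-SVP in the gas phase.

What does the number become when the energies are taken again at other levels on these optimised structures? The next level by name shares the basis set of the geometries, and here in electronic energy in the gas phase, the change from B3LYP-D3(BJ)/def2-SVP to B3LYP/def2-SVP//B3LYP-D3(BJ)/def2-SVP raises the barrier, counted from the separated molecules, by 6.8 kcal/mol. What do the two levels with the other basis set give? For one of them, in electronic energy in the gas phase, the change from B3LYP-D3(BJ)/def2-SVP to M06-2X/def2-TZVP//B3LYP-D3(BJ)/def2-SVP raises the barrier, counted from the separated molecules, by 9.9 kcal/mol. For the other, in electronic energy in the gas phase, the change from B3LYP-D3(BJ)/def2-SVP to ωB97M-V/def2-TZVP//B3LYP-D3(BJ)/def2-SVP raises the barrier, counted from the separated molecules, by 8.9 kcal/mol. Which figure, then, belongs to which name? Side by side, with the saddle point and the minima on both sides kept as optimised at B3LYP-D3(BJ)/def2-SVP, the barrier in electronic energy above the separated molecules in the gas phase comes to 26.8 kcal/mol at B3LYP-D3(BJ)/def2-SVP, 33.6 kcal/mol at B3LYP/def2-SVP, 36.7 kcal/mol at M06-2X/def2-TZVP and 35.7 kcal/mol at ωB97M-V/def2-TZVP.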